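`O=[C:7]1[O:11][C@@H:8]2[CH:4]=[CH:2][C@@:6]1(F)[CH:9]=[CH:10]2`

Let us start with what sits on the board. C6 carries the fluorine and is bonded to the carbonyl carbon C7. C8 carries a hydrogen and is bonded to O11, the oxygen that closes the lactone bridge back to C7. Two carbon bridges run between C6 and C8, one through the double bond C2-C4, the other through the double bond C9-C10. We see that C6 and C8 each stand next to both double bonds.

Here is the step as drawn: `O=[C:7]1[O:11][C@@H:8]2[CH:4]=[CH:2][C@@:6]1(F)[CH:9]=[CH:10]2>>O=[C:7]=[O:11].F[c:6]1[cH:2][cH:4][cH:8][cH:10][cH:9]1`. The step drawn here, read from left to right, is a retro-Diels-Alder loss of carbon dioxide from the bicyclic adduct of a 2-pyrone and an alkyne. We read two breaking bonds off the drawing, C6-C7 and C8-O11. O11-C7 rises to a double bond. C7 and O11 leave as carbon dioxide, and the six ring carbons stay behind as fluorobenzene.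

The forecaster reasoned that the new fluorobenzene ring would supply a very large driving force. That force should pull the transition state toward the reactant side, and the forecaster expected an early transition state. The forecaster argued that C8-O11 would be the weaker of the two breaking bonds. It expected positive character at C8 to spread over the neighbouring double bond and negative character to rest on O11. It thought that C6, with its fluorine, would carry such charge less well. The forecaster concluded that C8-O11 would change before C6-C7. The forecaster assumed that this imbalance would stop short of an intermediate, and that the path should run in a single stage. The forecaster guessed a height for the barrier and assumed that the fluorine would have little effect on it.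

Now we walk along the path, and two conventions go on the board. The level is B3LYP-D3(BJ)/def2-SVP in the gas phase and the energies are given in electronic energy, unless something else is named; a barrier is counted from the minimum at the reactant end of the path. The charges are IAO charges and the bond orders are of Wiberg's kind, in the IAO basis.

We keep our eyes on C6-C7 and C8-O11. 24% into the stretch of the path in which the bonds change, the electronic energy at B3LYP-D3(BJ)/def2-SVP in the gas phase stands at 11.7 kcal/mol above the minimum at the reactant end of the path; C6-C7 is 1.71 Å long (bond order 0.70), C8-O11 is 1.81 Å long (0.60).

Where does the transition state lie? The transition state lies at 34% of the stretch of the path in which the bonds change. For the height of that saddle point we have a barrier of 18.0 kcal/mol in electronic energy above the minimum at the reactant end of the path at ωB97M-V/def2-TZVP//B3LYP-D3(BJ)/def2-SVP in the gas phase. The path itself has a barrier of 13.1 kcal/mol in electronic energy above the minimum at the reactant end of the path at B3LYP-D3(BJ)/def2-SVP in the gas phase. The blind forecast of 27.0 kcal/mol for the barrier in electronic energy above the minimum at the reactant end of the path at B3LYP-D3(BJ)/def2-SVP in the gas phase came out 13.9 kcal/mol too high.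

How far have the bonds come at that point? The blind forecast that the transition state would be early holds: judged by how far the bond changes have come at the transition state, 38% on average (under 40% early, over 60% late), the transition state is early; the per cent of the stretch says where it lies on the way, which is another measure.

Do C6-C7 and C8-O11 change together or one after the other? The blind forecast that C8-O11 would change before C6-C7 along the path has the numbers leaning in its favour: they put C8-O11 ahead, though not by enough on every measure for a firm call. Bond by bond, C8-O11 reaches half of its change at 36% of the stretch of the path in which the bonds change, and C6-C7 reaches half of its change at 48% of that stretch.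

As for the shape of the whole path, the blind forecast that the path would run in one stage holds: the path has a single stage.

Beyond the saddle point we look again at C6-C7 and C8-O11. 78% into the stretch of the path in which the bonds change, the electronic energy at B3LYP-D3(BJ)/def2-SVP in the gas phase stands at 13.1 kcal/mol below the minimum at the reactant end of the path; C6-C7 is 2.18 Å long (bond order 0.15), C8-O11 is 2.20 Å long (0.07). At 78% of that stretch the path is not yet at its end: the energy there lies 44.3 kcal/mol above the minimum at the product end of the path. The calculation gives a -57.4 kcal/mol reaction energy in electronic energy between the minima at the two ends of the path at B3LYP-D3(BJ)/def2-SVP in the gas phase.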